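`[CH:4]#[N+:8][O-:3].CO[C:1]1=[CH:6]CCC1=O>>CO[C@@:1]12C(=O)CC[C@@H:6]1[CH:4]=[N:8][O:3]2`

`[CH:4]#[N+:8][O-:3].C[C:1]1=[CH:6]CCC1=O>>C[C@@:1]12C(=O)CC[C@@H:6]1[CH:4]=[N:8][O:3]2`

Each of the two reactions drawn here, read from left to right, is a 1,3-dipolar cycloaddition of a nitrile oxide to an alkene.

The two structures differ at one position: C1 carries a methoxy group in the methoxy member and a methyl group in the methyl member. One partner is the same molecule in each reaction, the parent nitrile oxide: C4 bears a hydrogen and is triply bonded to the positively charged N8, which is bonded to the negatively charged O3. The other partner is a cyclopentenone, a five-membered carbocycle with a ketone carbonyl. Its double bond joins C1 and C6; C1 is bonded to the carbonyl carbon, and C6 bears a hydrogen. In both members two bonds form, C4-C6 and O3-C1, and no bond breaks as drawn. C6-C1 drops to a single bond, and C4-N8 is drawn as a double bond in the product. The varied group therefore sits on an atom that gains a bond. Each product is bicyclic: a new five-membered ring of C1, C6, C4, N8 and O3 is fused to the carbocycle at C6-C1, and the ketone carbonyl remains in place.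

A barrier means, for both members, the height above the separated molecules; two barriers that lie 1.0 kcal/mol or less apart count as too close to call; every barrier below is an electronic energy at B3LYP-D3(BJ)/def2-SVP; one set of geometries, from the gas phase, serves both media.

In the gas phase the barrier is 6.1 kcal/mol for the methoxy member and 10.1 kcal/mol for the methyl member; the gap is 4.0 kcal/mol, and the lower barrier is the methoxy member's.

In a conductor-like polarizable continuum model of acetonitrile the calculation gives 9.6 kcal/mol for the methoxy member and 10.7 kcal/mol for the methyl member; the gap is 1.1 kcal/mol, and the lower barrier is the methoxy member's.

From the gas phase to the conductor-like model of acetonitrile the methoxy member's barrier moves by +3.5 kcal/mol and the methyl member's by +0.6 kcal/mol; the methyl member's barrier less the methoxy member's makes a gap of +4.0 kcal/mol before the change and of +1.1 kcal/mol after, a move of 2.9 kcal/mol.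

Across 781 counted pairs of 884 reactions in this class, by size, the median move is 1.6 kcal/mol for a barrier and 0.3 kcal/mol for a gap, and eight gaps of ten move by 0.7 kcal/mol or less; where the gap is called in the gas phase, in 445 pairs, the order holds in the conductor-like model of acetonitrile in 388, turns in 1 and is too close to call in 56; this pair is one of those counted.

As for a further pair of this class, the gap in the gas phase stands for the gap in the conductor-like model of acetonitrile, give or take 0.7 kcal/mol in eight cases of ten; against a gap's 0.3 kcal/mol, a barrier's own median move is 1.6 kcal/mol: twice as much or more; none of these numbers says how accurate the continuum model is.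

This pair's gap moves by 2.9 kcal/mol, beyond the allowance of 0.7 kcal/mol; the methoxy member has the lower barrier in the gas phase and in the conductor-like model of acetonitrile alike: the order holds.

How often such an estimate holds was counted on some computed cases of the class; for further cases it may hold less often.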